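`C[C:7](=[CH2:1])[C-:3](c1cccc(Cl)c1)[N+:9](C)=[CH2:4]`

Question: what is the barrier of the step below, and how does the number change with its starting point and its level of theory?

Answer: C3 carries the formal negative charge, a phenyl ring with a chlorine substituent, and the link to N9. N9 carries the formal positive charge and a methyl group, and it is double-bonded to the methylene end C4. On the other side of C3 stands C7, which bears a methyl group and is double-bonded to the methylene end C1. The two methylene ends are the termini of this chain. The step is drawn as `C[C:7](=[CH2:1])[C-:3](c1cccc(Cl)c1)[N+:9](C)=[CH2:4]>>C[C:7]1=[C:3](c2cccc(Cl)c2)[N:9](C)[CH2:4][CH2:1]1`. The step drawn here, read from left to right, is a 1,5-electrocyclisation of a C-vinyl azomethine ylide.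

Reading the two sides of the drawing, C4-C1 forms. In the same step C3-C7 rises to a double bond, while N9-C4 and C7-C1 each drop to a single bond. The product is drawn neutral, with a five-membered ring.

Three questions remain open. How high does the saddle point between these two structures lie? From which minimum is its height counted? How far does the value move when the same geometries are taken to other levels?

An energy needs a convention before it can be quoted. What follows is electronic energy at ωB97M-V/def2-TZVP on geometries from B3LYP-D3(BJ)/def2-SVP in the gas phase, with each barrier counted from the reactant at its lowest located minimum, wherever nothing else is named. On that convention, the calculation assigns the step a 9.9 kcal/mol barrier in electronic energy above the reactant at its lowest located minimum at ωB97M-V/def2-TZVP//B3LYP-D3(BJ)/def2-SVP in the gas phase.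

A second starting point is the minimum at the reactant end of the path. The same saddle point carries an 8.4 kcal/mol barrier in electronic energy above the minimum at the reactant end of the path at ωB97M-V/def2-TZVP//B3LYP-D3(BJ)/def2-SVP in the gas phase.

Now the level of theory, with the structures held as they are. One set of structures, the saddle point and the minima on both sides as optimised at B3LYP-D3(BJ)/def2-SVP, gives a barrier in electronic energy above the reactant at its lowest located minimum in the gas phase of 11.1 kcal/mol at B3LYP-D3(BJ)/def2-SVP, 11.2 kcal/mol at B3LYP/6-31G(d), 11.1 kcal/mol at B3LYP-D3(BJ)/6-31G(d), 11.7 kcal/mol at M06-2X/6-311+G(d,p) and 9.9 kcal/mol at ωB97M-V/def2-TZVP. Three of these values can then be set, one at a time, beside the value from the level of the geometries. To begin with, set against B3LYP-D3(BJ)/def2-SVP, B3LYP/6-31G(d)//B3LYP-D3(BJ)/def2-SVP moves the barrier, counted from the reactant at its lowest located minimum, by 0.1 kcal/mol: the two values count as about the same; both barriers are in electronic energy in the gas phase. Next, set against B3LYP-D3(BJ)/def2-SVP, B3LYP-D3(BJ)/6-31G(d)//B3LYP-D3(BJ)/def2-SVP moves the barrier, counted from the reactant at its lowest located minimum, by 0.0 kcal/mol: the two values count as about the same; both barriers are in electronic energy in the gas phase. For the third comparison, set against B3LYP-D3(BJ)/def2-SVP, M06-2X/6-311+G(d,p)//B3LYP-D3(BJ)/def2-SVP moves the barrier, counted from the reactant at its lowest located minimum, by 0.6 kcal/mol: the two values count as about the same; both barriers are in electronic energy in the gas phase.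

Where does the step lead? The step has a reaction energy of -46.1 kcal/mol in electronic energy between the minima at the two ends of the path at B3LYP-D3(BJ)/def2-SVP in the gas phase. It also has a reaction energy of -52.1 kcal/mol in electronic energy between the minima at the two ends of the path at ωB97M-V/def2-TZVP//B3LYP-D3(BJ)/def2-SVP in the gas phase.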